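The groups at the reacting atoms can be read from the reaction as drawn: `C[CH2:1][OH:9].C/[N:6]=[CH:4]/CC(F)F>>C[CH:1]=[O:9].C[NH:6][CH2:4]CC(F)F`. The step drawn here, read from left to right, is an uncatalysed transfer of two hydrogens from an alcohol to an imine. On the left stands ethanol, whose carbon C1 carries a methyl group, two hydrogens, one of them named H1, and the oxygen O9, which in turn bears H9. The other molecule is an imine with a carbon-nitrogen double bond between C4 and N6. Its nitrogen N6 bears a methyl group and no hydrogen. Its carbon C4 bears one hydrogen and a methylene group, and that methylene group is joined to a difluoromethyl group. Neither fluorine stands on a reacting atom. H1 passes from C1 to C4: H1-C1 breaks and H1-C4 forms. H9 passes from O9 to N6: O9-H9 breaks and H9-N6 forms. C1-O9 rises to a double bond, giving acetaldehyde, in which C1 bears the methyl group and one hydrogen. C4-N6 drops to a single bond, giving a secondary amine, in which N6 carries the methyl group, the former H9 and C4, and C4 carries two hydrogens and the chain that ends in the difluoromethyl group. The geometries are those optimised in the gas phase, and a solvent model enters by single-point energies on them; the level is B3LYP-D3(BJ)/def2-SVP throughout, and the kind of energy is electronic; as its zero a barrier has the separated molecules. This step's barrier stands at 18.3 kcal/mol in the gas phase and at 19.2 kcal/mol in a conductor-like polarizable continuum model of toluene; the shift with the change of medium is +0.9 kcal/mol. Looking at all 167 counted steps of this class, the same change of medium shifts the barrier by +0.8 kcal/mol in the median, and by +0.4 kcal/mol to +1.1 kcal/mol in eight of ten; this step, itself counted, lies within that span. Should a further step of the class come up, to get the barrier in the conductor-like model of toluene, add 0.8 kcal/mol to the one in the gas phase, the margin being 0.4 kcal/mol, the span's greatest distance from the median; no error of a continuum model is in that margin, only the spread of the shift. On the present step 18.3 kcal/mol plus 0.8 kcal/mol comes out at 19.1 kcal/mol, and the calculation in the conductor-like model of toluene has 19.2 kcal/mol; the gap, 0.1 kcal/mol, lies inside the margin; with nothing added the gap would be 0.9 kcal/mol. With the geometries unchanged, a better level, ωB97M-V/def2-TZVP, gives this step a gas-phase barrier of 28.8 kcal/mol.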